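`CS[C:8](=[S:3])[O:4][C@:6](C)(C(=O)N(C)C)[CH3:1]`

The bonds of this step change within a ring of six atoms, S3, C8, O4, C6, C1 and H1, in the reaction `CS[C:8](=[S:3])[O:4][C@:6](C)(C(=O)N(C)C)[CH3:1]>>CS[C:8]([SH:3])=[O:4].CN(C)C(=O)[C:6](C)=[CH2:1]`. The step drawn here, read from left to right, is a Chugaev elimination. The one molecule on the left, `CS[C:8](=[S:3])[O:4][C:6](C)([CH3:1])C(=O)N(C)C`, is a xanthate ester. Its central carbon C8 carries the thione sulfur S3, the ester oxygen O4 and a methylthio group, and O4 links C8 to the tertiary carbon C6. Besides O4, C6 carries a plain methyl group, the dimethylamide group and the methyl carbon C1, and H1 is one of the three hydrogens on C1. The right side holds two molecules. The first, `CS[C:8](=[O:4])[SH:3]`, is a monothiol ester of a dithiocarbonic acid, with a sulfanyl group and a methylthio group on C8. The second, `[CH2:1]=[C:6](C)C(=O)N(C)C`, is the dimethylamide of methacrylic acid, with C1 as its methylene end. The one new bond is H1-S3. H1-C1 breaks, and C6-O4 breaks, which parts the carbon skeleton from the sulfur-bearing fragment. C1-C6 rises to a double bond, O4-C8 rises to a double bond, and C8-S3 drops to a single bond. The transition state is s-trans: the non-reacting carbonyl group on C6 has its oxygen on the side of its bond to C6 away from the forming double bond C1-C6. The level is B3LYP-D3(BJ)/def2-SVP in the gas phase, for geometries and harmonic frequencies too; in this class one molecule becomes two; a reaction energy here is the product side's energy less the reactant side's, taken between the separate, relaxed molecules of the two sides; free energies are for ideal gases at 298.15 K, each species at 1 atm. The electronic reaction energy of this step, 13.7 kcal/mol, becomes -5.0 kcal/mol in free energy: the correction amounts to -18.7 kcal/mol. By itself the entropy term is -15.0 kcal/mol: each of the two products has translation and rotation of its own, where the one reactant had a single share; the remaining -3.7 kcal/mol of the correction comes from zero-point energy and thermal enthalpy. Taking every class together, over 8,144 computed steps in which one molecule becomes two, none larger than 24 non-hydrogen atoms, the middle one of the corrections is -15.1 kcal/mol; four in five stay between -17.1 kcal/mol and -13.3 kcal/mol; without a class to go by, the estimate is the electronic reaction energy less 15.1 kcal/mol, give or take 2.0 kcal/mol. That margin comes from the steps counted, most of which lose a small molecule, and does not hold for every class: many steps that split a molecule take off about 18 kcal/mol. For the 152 steps counted in this class alone the correction has a median of -18.1 kcal/mol and spans -19.3 kcal/mol to -17.2 kcal/mol in four cases of five; this step's own correction lies inside that range. The finer rule puts the reaction energy in free energy of a further step of the class at its electronic reaction energy less 18.1 kcal/mol, margin 1.2 kcal/mol (how far that range reaches from its median); the margins told here describe the correction's spread, not the reaction energy's accuracy. Here the rule by the count of molecules yields -1.4 kcal/mol and the calculation -5.0 kcal/mol: a gap of 3.6 kcal/mol, outside that rule's margin of 2.0 kcal/mol. The class's rule yields 13.7 kcal/mol less 18.1 kcal/mol, that is -4.4 kcal/mol, and leaves 0.6 kcal/mol to the computed -5.0 kcal/mol: inside the class's margin of 1.2 kcal/mol; of the two the class's rule lands nearer.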